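When people quote the barrier of this step, which number do they mean, given that one saddle point seems to carry several?

Start with the drawing, before any energy. The reactant `COC(=O)c1ccc([C@@H:9]2[CH:7]=[CH:6][CH2:4]O2)cc1` holds a five-membered ring with one oxygen in it. C9 stands next to that oxygen and bears H9, C7 and a benzene ring that carries the ester group at the opposite position. C4 stands on the other side of the oxygen and bears H4, a second hydrogen and C6. C6 and C7 are the two carbons of the ring's double bond.

As drawn, from left to right, this step is a loss of dihydrogen from a five-membered ring (a 1,4-elimination across the ring).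

H9-C9 and C4-H4 break, H9-H4 forms, and the products are `COC(=O)c1ccc(-[c:9]2[cH:7][cH:6][cH:4]o2)cc1` and `[H][H]`. In the drawn product ring, C9-C7 and C6-C4 gain double-bond character, and C7-C6 drops to a single bond.

So how high is the saddle point that connects these structures, and what becomes of that height as the kind of energy or the level of theory changes? One convention comes before any figure: what follows is electronic energy at ωB97M-V/def2-TZVP on geometries from B3LYP-D3(BJ)/def2-SVP in the gas phase wherever nothing else is named, with each barrier counted from the reactant at its lowest located minimum. On that footing, the calculation gives a 51.8 kcal/mol barrier in electronic energy above the reactant at its lowest located minimum at ωB97M-V/def2-TZVP//B3LYP-D3(BJ)/def2-SVP in the gas phase.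

Now move away from the bare electronic energy, one kind at a time. Including zero-point energy brings us to a 47.2 kcal/mol barrier in electronic energy with zero-point energy above the reactant at its lowest located minimum at ωB97M-V/def2-TZVP//B3LYP-D3(BJ)/def2-SVP in the gas phase.

The next kind along carries a 46.8 kcal/mol barrier in enthalpy above the reactant at its lowest located minimum at ωB97M-V/def2-TZVP//B3LYP-D3(BJ)/def2-SVP in the gas phase. The enthalpy of activation is the heat taken up at constant pressure in going from the reactant to the saddle point.

Free energy is the next kind, with a 48.0 kcal/mol barrier in free energy (harmonic, 1 atm) above the reactant at its lowest located minimum at ωB97M-V/def2-TZVP//B3LYP-D3(BJ)/def2-SVP in the gas phase. A separate treatment of the low modes gives a 47.7 kcal/mol barrier in free energy (low modes after Grimme, 1 atm) above the reactant at its lowest located minimum at ωB97M-V/def2-TZVP//B3LYP-D3(BJ)/def2-SVP in the gas phase. Changing the standard state leads to a 48.0 kcal/mol barrier in free energy (harmonic, 1 M) above the reactant at its lowest located minimum at ωB97M-V/def2-TZVP//B3LYP-D3(BJ)/def2-SVP in the gas phase and to a 47.7 kcal/mol barrier in free energy (low modes after Grimme, 1 M) above the reactant at its lowest located minimum at ωB97M-V/def2-TZVP//B3LYP-D3(BJ)/def2-SVP in the gas phase.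

Now keep the geometries as they are and change only the level that supplies the energy. The barrier in electronic energy above the reactant at its lowest located minimum in the gas phase, always with the saddle point and the minima on both sides as optimised at B3LYP-D3(BJ)/def2-SVP, comes to 48.2 kcal/mol at B3LYP-D3(BJ)/def2-SVP, 51.4 kcal/mol at B3LYP-D3(BJ)/6-31G(d), 52.9 kcal/mol at M06-2X/def2-TZVP, 52.9 kcal/mol at ωB97X-D/def2-TZVP and 51.8 kcal/mol at ωB97M-V/def2-TZVP.

Each of these can be held up against the level that produced the geometries. Set against B3LYP-D3(BJ)/def2-SVP, B3LYP-D3(BJ)/6-31G(d)//B3LYP-D3(BJ)/def2-SVP raises the barrier, counted from the reactant at its lowest located minimum, by 3.2 kcal/mol, both in electronic energy in the gas phase. On the same comparison, set against B3LYP-D3(BJ)/def2-SVP, M06-2X/def2-TZVP//B3LYP-D3(BJ)/def2-SVP raises the barrier, counted from the reactant at its lowest located minimum, by 4.7 kcal/mol, both in electronic energy in the gas phase. Finally, set against B3LYP-D3(BJ)/def2-SVP, ωB97X-D/def2-TZVP//B3LYP-D3(BJ)/def2-SVP raises the barrier, counted from the reactant at its lowest located minimum, by 4.6 kcal/mol, both in electronic energy in the gas phase.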